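A: Here is the step as drawn: `n1c(-c2c(/C=C/c3c[n:5]cc(c3)OC)c[nH]n2)[nH]c2c1ccc(c2)OC.C[CH2:7][Br:4]>>c1c(OC)cc(/C=C/c2c(n[nH]c2)-c2[nH]c3cc(OC)ccc3n2)c[n+:5]1[CH2:7]C.[Br-:4]`. N5 is the nitrogen of a six-membered ring. Its two ring neighbours each carry hydrogen, and the positions beyond them carry the methoxy group and the alkene link to the rest of the molecule. C7 is a methylene carbon bearing a methyl group and Br4.

B: And what changes between the two sides?

A: N5-C7 forms and C7-Br4 breaks. In the product N5 bears the ethyl group and a formal positive charge, and bromide carries the negative charge. The change drawn is a displacement of halide from an alkyl halide by the ring nitrogen of a pyridine-type ring.

B: So how high does the barrier lie? Does one saddle point have one number, and which kind of energy and which zero belong to that number?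

A: For a first number, barriers start from the separate molecules, in gas-phase electronic energy, where nothing else is named. The source of both energies and geometries is a neural network potential, OrbMol v2. The calculation finds a 27.4 kcal/mol barrier above the separate molecules, in electronic energy. One starting conformer stands behind the barrier.

B: What becomes of that number when the kind of energy changes?

A: The next kind on hand is free energy, with its low modes treated after Grimme. Each vibration's contribution is placed between that of an oscillator and that of a free rotor, and the softer the vibration, the closer to the rotor. The barrier from the separated molecules climbs by 13.1 kcal/mol when free energy (1 atm, 298 K, Grimme's treatment of low modes) takes the place of electronic energy. For this saddle point that makes a 40.5 kcal/mol barrier above the isolated molecules, in free energy.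

B: And the zero? What else can a barrier be counted from?

A: The two partners also form a minimum of their own, and the same saddle point stands at a 30.6 kcal/mol barrier above the two partners' complex, in electronic energy. Counting from the two partners' complex instead of the isolated molecules puts 3.2 kcal/mol on the electronic barrier. The potential aims to copy ωB97M-V/def2-TZVPD.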